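`[CH3:9][OH:5].COC[C:3](c1cccc(C(F)(F)F)c1)=[O:4]`

Read from the structures as drawn, the carbonyl carbon C3 of `COC[C:3](=[O:4])c1cccc(C(F)(F)F)c1` bears two groups besides O4: a methoxymethyl group, attached through its methylene carbon, and a phenyl ring that carries a trifluoromethyl group meta to C3. The ring is joined to C3 directly, and the ether oxygen of the methoxymethyl group stands two bonds from C3. The partner `[CH3:9][OH:5]` is methanol: its carbon C9 bears three hydrogens, one of them named H9, and its oxygen O5 bears H5. The labelled reaction is `[CH3:9][OH:5].COC[C:3](c1cccc(C(F)(F)F)c1)=[O:4]>>[CH2:9]=[O:5].COC[C@@H:3](c1cccc(C(F)(F)F)c1)[OH:4]`. The step drawn here, read from left to right, is an uncatalysed transfer of two hydrogens from an alcohol to a carbonyl group.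

On the alcohol side, the H9-C9 bond breaks and the O5-H5 bond breaks, so C9 and O5 each give up one hydrogen. The two remaining hydrogens on C9 stay in place. On the ketone side, the new H9-C3 bond forms and the new H5-O4 bond forms. H9 thus passes from carbon to carbon, and H5 from oxygen to oxygen. Between the heavier atoms, C3-O4 drops to a single bond and C9-O5 rises to a double bond. No carbon-carbon bond forms or breaks, and the methoxymethyl group, the phenyl ring and the trifluoromethyl group keep their connections. The products are formaldehyde, `[CH2:9]=[O:5]`, in which C9 now bears two hydrogens, and the secondary alcohol `COC[C@H:3]([OH:4])c1cccc(C(F)(F)F)c1`, in which C3 newly bears H9 and O4 newly bears H5; this alcohol is drawn with one defined configuration at C3.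

Barriers from the separated molecules, in electronic energy, in the gas phase, on geometries optimised at B3LYP-D3(BJ)/def2-SVP. Between M06-2X/def2-TZVP and ωB97M-V/def2-TZVP this step's barrier moves by +1.1 kcal/mol: from 29.6 kcal/mol to 30.7 kcal/mol. Among the 92 steps of its class computed alike the median move is +1.3 kcal/mol; between +0.9 kcal/mol and +1.6 kcal/mol lie eight of ten: this step lies inside that span. Add the class's median to a barrier at M06-2X/def2-TZVP: in eight of ten or more of these steps the sum lay within 0.4 kcal/mol of the barrier at ωB97M-V/def2-TZVP; on a next step of the class allow for as much. For this step the sum is 30.9 kcal/mol and the barrier at ωB97M-V/def2-TZVP 30.7 kcal/mol: 0.2 kcal/mol apart, within the allowance; without the median added the miss is 1.1 kcal/mol; this step is itself among the 92 steps counted.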